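Let us put the two open chains on the board side by side: `[CH2:1]=[CH:9]/[CH:4]=[CH:2]\[C:3](=[CH2:8])Oc1ccccc1` and `[CH2:1]=[CH:9]/[CH:4]=[CH:2]\[C:3](=[CH2:8])c1cccc(C#N)c1`. They differ at one spot, the group on C3. In the phenoxy member an oxygen joins C3 to a phenyl ring; in the 3-cyanophenyl member a ring carbon sits on C3 directly, and the cyano group stands meta to that link. We follow the chain from end to end: C8, C3, C2, C4, C9, C1. C1-C8 is the new bond, and it is the only one that forms. Along the chain the drawn double bonds shift: C3-C8, C4-C2 and C1-C9 each drop to a single bond, while C2-C3 and C9-C4 each rise to a double bond. The group stands on an atom with two chain bonds on the list of changes, and that atom is bonded to C8, one of the two ends that must meet. Each product carries a six-membered ring.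

What would we say from the structures alone? The forecaster reasoned that the lone pairs of the phenoxy oxygen would push density through C3 onto C8. It reasoned that this push would raise the occupied orbitals of the triene and stabilise the cyclic transition state. The forecaster judged that the 3-cyanophenyl group should offer little stabilisation and might even cost a little. The forecaster expected the phenoxy member to have the lower barrier, and it guessed a definite size for the gap between the two.

Energies are given in electronic energy at ωB97M-V/def2-TZVP//B3LYP-D3(BJ)/def2-SVP in the gas phase, unless something else is named, and a barrier is counted from the reactant at its lowest located minimum. The blind forecast that the phenoxy member would have the lower barrier does not hold: the barrier in electronic energy above the reactant at its lowest located minimum at ωB97M-V/def2-TZVP//B3LYP-D3(BJ)/def2-SVP in the gas phase for the phenoxy member, 29.3 kcal/mol, is higher than that for the 3-cyanophenyl member, 26.8 kcal/mol. From the phenoxy member to the 3-cyanophenyl member, the barrier in electronic energy above the reactant at its lowest located minimum at ωB97M-V/def2-TZVP//B3LYP-D3(BJ)/def2-SVP in the gas phase of the 3-cyanophenyl member lies 2.5 kcal/mol below that of the phenoxy member. On the size of that gap, the blind forecast of 1.5 kcal/mol for the gap by which the phenoxy member would lie below the other, both barriers taken in electronic energy above the reactant at its lowest located minimum at ωB97M-V/def2-TZVP//B3LYP-D3(BJ)/def2-SVP in the gas phase, came out 4.0 kcal/mol too large.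

Now we stand at the saddle point of each member and look at its bonds. C8 is the atom next to the group. The bond to ask about is C1-C8. The bond orders are of Wiberg's kind, in the IAO basis, at B3LYP-D3(BJ)/def2-SVP. The share of its change in bond order that C1-C8 has made at the transition state of the phenoxy member, 41%, and that at the transition state of the 3-cyanophenyl member, 40%, are about the same.

How far along the path does each saddle point sit? The transition state is central in both members.

Where does each step end? The reaction energy in electronic energy between the separate, relaxed molecules of the two sides at ωB97M-V/def2-TZVP//B3LYP-D3(BJ)/def2-SVP in the gas phase for the 3-cyanophenyl member, -22.9 kcal/mol, is lower than that for the phenoxy member, -21.7 kcal/mol.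

We go back to the barriers once more, and the barrier in electronic energy above the reactant at its lowest located minimum at B3LYP-D3(BJ)/def2-SVP in the gas phase for the 3-cyanophenyl member, 23.9 kcal/mol, is lower than that for the phenoxy member, 26.9 kcal/mol.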